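The groups at the reacting atoms can be read from the structures as drawn: `C[C-:2](O)/[NH+:7]=[CH:6]\N.[CH4:4]>>C[C:2](O)([NH:7][CH2:6]N)[CH3:4]`. In this step a carbon-carbon bond forms, a carbon-hydrogen bond forms, a carbon-hydrogen bond breaks and a carbon-nitrogen double bond becomes a single bond; the steps of its class, steps that start from two molecules, taken from a public data set and computed anew, all share this pattern of bonds between the same elements. Of a structure only the changing bonds, and which of them have an atom in common, decide on membership; 10 non-hydrogen atoms is the largest member's size. The first molecule is an open chain in which C2 carries a methyl group, a hydroxyl group and a formal negative charge. C2 is bonded to N7, which carries one hydrogen and a formal positive charge. N7 is doubly bonded to C6, and C6 carries one hydrogen and an amino group. The second molecule is methane, whose carbon C4 carries four hydrogens, among them the named H4. The atoms C2 and C6 each lie one bond from N7, and the two fragments of methane end up on these two carbons. The C4-H4 bond breaks. C4, with its three other hydrogens, is joined to C2 as the C2-C4 bond forms, and the former H4 is joined to C6 as the C6-H4 bond forms. The C6-N7 bond drops to a single bond. The product carries no formal charge: C2 now bears two methyl groups, the hydroxyl group and N7, N7 bears one hydrogen, and C6 is a methylene carbon between N7 and the amino group. Gas phase, electronic energies, barriers from the separated molecules; the geometries come from B3LYP-D3(BJ)/def2-SVP. At B3LYP/def2-SVP this step's barrier is 35.8 kcal/mol, at B3LYP-D3(BJ)/def2-SVP 31.0 kcal/mol: a move by -4.8 kcal/mol. In its class, 78 steps computed alike, the same change comes to -5.6 kcal/mol in the median and to between -7.5 kcal/mol and -4.2 kcal/mol in eight of ten: this step lies inside that span. For a next step of this class computed alike, add the class's median to its barrier at B3LYP/def2-SVP and allow 1.9 kcal/mol either way for the barrier at B3LYP-D3(BJ)/def2-SVP: it held in eight of ten or more of these steps. If nothing is added, this step's barrier at B3LYP/def2-SVP is 4.8 kcal/mol off the one at B3LYP-D3(BJ)/def2-SVP; once the median is added the distance is 0.8 kcal/mol (the sum: 30.2 kcal/mol): within the allowance. This step belongs to the 78 steps counted.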